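`[Rh+2:2]<-1<-2<-3<-4(<-[cH]5[cH]1[cH]2[cH]3[cH-]45)([O:1]C(C(C)(C)C)=[O:3])<-[n:4]1c(nc(C(F)(F)F)cc1O)-c1[cH:6]cc(cn1)NC(=O)CCl`

I start with what does not move. N4 stays on Rh2, O1 stays on Rh2, and the chloroacetamide arm, the trifluoromethyl group and the hydroxyl group ride along untouched. Here is the step: `[Rh+2:2]<-1<-2<-3<-4(<-[cH]5[cH]1[cH]2[cH]3[cH-]45)([O:1]C(C(C)(C)C)=[O:3])<-[n:4]1c(nc(C(F)(F)F)cc1O)-c1[cH:6]cc(cn1)NC(=O)CCl>>[Rh+2:2]<-1<-2<-3<-45(<-[n:4]6c(O)cc(C(F)(F)F)nc6-c6ncc(NC(=O)CCl)c[c:6]65)(<-[O:1]=C(C(C)(C)C)[OH:3])<-[cH]5[cH]4[cH]3[cH-]1[cH]52`

I read the metal first. In the starting complex Rh2 bears cyclopentadienyl and pivalate. It is not drawn, but at the start C6 is in contact with Rh2. At the finish, C6 and N4 both sit on Rh2, in one metallacycle that runs through the bond joining the two aromatic rings. The start is the form with one arm of the carboxylate free, and the cost of reaching it from the chelate is left out. The step is a metalation of an aromatic carbon by rhodium, with the proton passed to a bound carboxylate. As drawn, Rh2-C6 and H6-O3 form, and C6-H6 breaks. Both geometries and energies were obtained with OrbMol v2, a neural network potential.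

The forecaster had the drawing, the type of step and a note on the start, and no number, and took the metal for quite electrophilic: cyclopentadienyl was a poorer donor than its pentamethylated cousin, and the positive charge in the gas phase sharpened this. With C6 already leaning on the metal and O3 swung toward H6, it reasoned that much of the reorganisation had been paid, leaving a short proton shuttle. The pivalate looked like a strong base, and the electron-poor pyridine ring made H6 acidic, though that same ring donated less to the metal. The chelating N4 helped, with ring strain and crowding from the hydroxyl side trimming the gain, and this pointed to a modest barrier. The new metal-carbon bond was a strong gain, but the metal gave up a charge-rich carboxylate for neutral pivalic acid, and the forecaster judged the step about thermoneutral, slightly downhill. At the saddle point it pictured the metal-carbon bond as almost formed and the proton about midway to O3.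

Now I turn to the calculation. OrbMol v2 imitates ωB97M-V/def2-TZVPD, and a small network trained at that level on similar steps corrected the electronic energies. The complex carries a single positive charge overall, and the counterion was left out. The measure is gas-phase electronic energy, from the starting minimum. This step has a 5.5 kcal/mol barrier. A single initial conformer stands behind the barrier. For the barrier the forecast stood at 10.5 kcal/mol, 5.0 kcal/mol too high. The second minimum sits 16.5 kcal/mol below the first. For the end minus the start the guess came to -2.0 kcal/mol, 14.5 kcal/mol too high. Electronic energies hold no zero-point energy, while a hydrogen moves in this step.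

I follow the carbon next. Rh2-C6 is 2.53 Å at the outset, 2.21 Å at the top and 2.02 Å at the finish. The guess of 2.20 Å for Rh2-C6 in the transition structure was 0.01 Å too short. Then I follow the proton. At the outset C6-H6 is 1.09 Å, at the top 1.27 Å. For C6-H6 in the transition structure the guess came to 1.33 Å, 0.06 Å too long. H6-O3 is 1.40 Å at the top and 0.98 Å at the finish. The angle C6-H6-O3 is 164° at the top. I finish on the metal. Rh2-O1 passes from 2.02 Å at the outset to 2.06 Å at the top and to 2.13 Å at the finish. At the top the angle N4-Rh2-C6 is 77°, at the finish 79°. The angle O1-Rh2-C6 is 101° at the top. This is one step of the cycle, from a complex treated as formed.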